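The reactant `CC(C)(C)[C@:4]1([N+:9](=[O:1])[O-:8])CCC[CH2:6]1` is a cyclopentane whose ring carbon C4 bears a tert-butyl group and a nitro group, with no hydrogen on C4 itself. The nitro group is attached through N9, drawn with a formal positive charge, a double bond to O1 and a single bond to O8, which holds the formal negative charge. Next to C4 in the ring lies C6, a methylene carbon with H6 as one of its two hydrogens. The product side holds two neutral molecules, `CC(C)(C)[C:4]1=[CH:6]CCC1` and `[N:9](=[O:1])[OH:8]`. As drawn, from left to right, this step is a five-centre loss of nitrous acid from a nitroalkane. The hydrocarbon product is a cyclopentene with the tert-butyl group on C4, one end of its double bond; C6 is the other end and carries a single hydrogen. The nitrogen-bearing product, nitrous acid, has the former H6 on O8. One new bond joins atoms that are apart on the reactant side: H6-O8 forms. Two bonds are gone: H6-C6 breaks, and C4-N9 breaks. Within the ring, C6-C4 rises to a double bond. The formal charges drawn on N9 and O8 are absent from the product side.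

Throughout this class one molecule becomes two; the geometries, the harmonic frequencies and the energies all come from one level, B3LYP-D3(BJ)/def2-SVP in the gas phase; each reaction energy is the difference between the separate, relaxed molecules of the two sides: what the product side has, less what the reactant side has; 298.15 K, every species an ideal gas at 1 atm. In electronic energy the reaction energy is 23.9 kcal/mol, in free energy 7.1 kcal/mol: this step's correction comes to -16.8 kcal/mol. By itself the entropy term is -13.4 kcal/mol: each of the two products has translation and rotation of its own, where the one reactant had a single share; the remaining -3.4 kcal/mol of the correction comes from zero-point energy and thermal enthalpy. For the 8,144 computed steps of whatever class in which one molecule becomes two, the largest with 24 non-hydrogen atoms, the corrections centre on a median of -15.1 kcal/mol, with four in five between -17.1 kcal/mol and -13.3 kcal/mol; for a step whose class is not counted, that gives: electronic reaction energy less 15.1 kcal/mol, margin 2.0 kcal/mol. That margin comes from the steps counted, most of which lose a small molecule, and does not hold for every class: many steps that split a molecule take off about 18 kcal/mol. Narrowed to this class (66 counted steps) the median correction is -16.3 kcal/mol and four in five fall between -17.2 kcal/mol and -15.7 kcal/mol; the step told here stands inside that range. The class's rule gives a further step's reaction energy in free energy as its electronic reaction energy less 16.3 kcal/mol, give or take 0.9 kcal/mol (how far that range reaches from its median); neither margin says how accurate a reaction energy is at this level: each measures the spread of the correction. Worked on this step, the rule by the count of molecules gives 8.8 kcal/mol; computed: 7.1 kcal/mol; 1.7 kcal/mol apart, inside the count's margin of 2.0 kcal/mol. With the class known, 23.9 kcal/mol less 16.3 kcal/mol comes to 7.6 kcal/mol, which leaves 0.5 kcal/mol to the computed 7.1 kcal/mol, inside the class's margin of 0.9 kcal/mol; of the two the class's rule lands nearer.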